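`C/[C:9]([CH3:7])=[C:1](\c1ccc(Br)cc1)[CH:8]=[O:3]`

In the reactant, C1 carries a bromophenyl ring and the aldehyde carbon C8, and C8 is double-bonded to O3. C1 is also double-bonded to C9, which bears two methyl groups. One of these is C7, the carbon that holds H7; the other methyl group stays as it is on both sides of the drawing. O3 has no hydrogen in the reactant and carries the former H7 in the product, while C8 keeps its own hydrogen. The reaction is `C/[C:9]([CH3:7])=[C:1](\c1ccc(Br)cc1)[CH:8]=[O:3]>>C[C:9](=[CH2:7])/[C:1](c1ccc(Br)cc1)=[CH:8]\[OH:3]`. H7-C7 breaks and H7-O3 forms. C7-C9 rises to a double bond, C9-C1 drops to a single bond, C1-C8 rises to a double bond and C8-O3 drops to a single bond. The step drawn here, read from left to right, is a [1,5] sigmatropic shift of hydrogen from a methyl group, cis to the carbonyl group, to the oxygen of an enone or enal, giving a dienol.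

The forecaster expected a carbonyl oxygen to take up the hydrogen much more readily than an alkene carbon would. It thought that conjugation with the remaining double bond and the bromophenyl ring should stabilise the enol. The barrier should thus fall below that of an all-carbon shift. The forecaster pictured a single pericyclic event with the hydrogen shared between C7 and O3 at the saddle point. It concluded that the two bonds to H7 should change together. It assumed that the path would hold no intermediate and no hidden second phase. The forecaster reasoned that the step should be somewhat uphill, and it judged the transition state to be central.

Unless something else is named, an energy here is an electronic energy at B3LYP-D3(BJ)/def2-SVP in the gas phase and a barrier is counted from the minimum at the reactant end of the path. Bond orders are Wiberg bond orders in the IAO basis. Where does the transition state lie? The transition state is reached at 43% of the stretch of the path in which the bonds change. For H7-O3 and H7-C7 at this saddle point, the point at 43% of the stretch of the path in which the bonds change has an electronic energy at B3LYP-D3(BJ)/def2-SVP in the gas phase of 25.4 kcal/mol above the minimum at the reactant end of the path, with 1.25 Å for H7-O3 (bond order 0.42), 1.39 Å for H7-C7 (0.43). The calculation gives a barrier of 28.6 kcal/mol in electronic energy above the minimum at the reactant end of the path at ωB97M-V/def2-TZVP//B3LYP-D3(BJ)/def2-SVP in the gas phase. Beside it stands a barrier of 25.4 kcal/mol in electronic energy above the minimum at the reactant end of the path at B3LYP-D3(BJ)/def2-SVP in the gas phase. The blind forecast of 32.0 kcal/mol for the barrier in electronic energy above the minimum at the reactant end of the path at B3LYP-D3(BJ)/def2-SVP in the gas phase proved 6.6 kcal/mol too high.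

How far along are H7-C7 and H7-O3 at the saddle point? At the transition state, H7-C7 and H7-O3 are about equally far along. H7-O3 reaches half of its change at 43% of the stretch of the path in which the bonds change, and H7-C7 reaches half of its change at 41% of that stretch. On the sequence of the two bonds, the blind forecast that the two bonds would change together along the path is left without a verdict here. The blind forecast that the transition state would be central holds: at the transition state the two forming and breaking bonds stand, on average, at 53% of their change in bond order; under 40% counts as early and over 60% as late, so it is central; the per cent of the stretch measures something else, the place on the way. As to the profile of the energy, the blind forecast that the path would run in one stage holds: the path runs in one stage.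

Back at H7-O3 and H7-C7, the point at 76% of the stretch of the path in which the bonds change has an electronic energy at B3LYP-D3(BJ)/def2-SVP in the gas phase of 15.4 kcal/mol above the minimum at the reactant end of the path, with 0.99 Å for H7-O3 (bond order 0.73), 1.76 Å for H7-C7 (0.10). The path goes on beyond the point at 76% of that stretch: the energy there is still 7.4 kcal/mol above the minimum at the product end of the path. The step has an 8.0 kcal/mol reaction energy in electronic energy between the minima at the two ends of the path at B3LYP-D3(BJ)/def2-SVP in the gas phase.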